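Notes to self on the isopropyl shift in `[H]/[O+]=[C-:5]/[C:9](=[CH2:7])[CH:4](C)C`, going to `C[CH:4](C)[CH2:7][C:9]#[C:5]O`.

The forecaster thought at once of a shift of the isopropyl group from one carbon to its neighbour. The forecaster pictured the transition state as a bridged arrangement of three centres, with the migrating carbon over the bond between the other two. It reasoned that the old bond would be stretched beyond a normal single bond while the new bond would not be made. The two distances should then be of like size, and the breaking bond was expected to be the somewhat shorter one.

On the barrier, the forecaster argued that a secondary alkyl carbon could carry some positive character while bridging, which should help the migration. The forecaster assumed that oxygen lone-pair donation would stabilize the reactant, and it reasoned that this would add to the activation needed. The forecaster judged that an alkyl migration in one step, without cationic help, would need real activation but nothing extreme. On position, the forecaster thought that the energy released would pull the transition state toward the reactant side, while the bridging geometry would keep it central. Its guess was central.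

Now what I can read off the drawings myself. In the reactant C9 is bonded to C5, to C7 and to C4. In the product C4 is bonded to C7. Between the two drawings C4-C7 forms and C4-C9 breaks. C7-C9 is drawn double in the reactant and single in the product. C5-C9 is drawn single in the reactant and triple in the product, and the bond from C5 to oxygen is drawn double in the reactant and single in the product. The reacting atoms C4, C7 and C9 make a ring of three atoms at the saddle point.

Geometry next. The calculation gives 2.15 Å for C4-C7 and 1.97 Å for C4-C9 at the transition state.

A convention before the bond orders: charges are IAO charges and bond orders are Wiberg bond orders in the IAO basis, at B3LYP-D3(BJ)/def2-SVP on the data set's geometries. For the two bonds to the migrating carbon the calculation gives C4-C7 with a bond order of 0.38 at the transition state and C4-C9 with a bond order of 0.44. For the carbon backbone it gives C5-C9 with a bond order of 1.75 and C7-C9 with a bond order of 1.46. As shares of change: C4-C7 has made 38% of its change in bond order, and C4-C9 has made 55% of its change in bond order. Averaged: on average the two forming and breaking bonds stand at 46% of their change in bond order. The calculation also gives a synchronicity of 0.82 at the transition state. On the migrating carbon it puts a charge of 0.01 e on C4 at the transition state.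

Then the energies, convention up front: unless something else is named, an energy here is an electronic energy at B3LYP-D3/TZVP in the gas phase, and a barrier is counted from the reactant as the data set optimised it on its own. The RGD1 data set reports no path followed from this saddle point at a DFT level; it assigned the saddle point to this reaction with a trained classifier; the energies, at B3LYP-D3/TZVP, are the set's own, and the bond orders and charges are ours, at B3LYP-D3(BJ)/def2-SVP on the set's geometries. For the forward direction the calculation gives a barrier in electronic energy at B3LYP-D3/TZVP in the gas phase (above the reactant as the data set optimised it on its own) that comes to 64.1 kcal/mol. Between the two sides it gives a reaction energy of -17.9 kcal/mol in electronic energy at B3LYP-D3/TZVP in the gas phase (between the molecules of the two sides, each as the data set optimised it on its own). For the way back it gives a reverse barrier of 81.9 kcal/mol in electronic energy at B3LYP-D3/TZVP in the gas phase (above the product as the data set optimised it on its own).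

Verdicts, item by item. On the forming bond: the blind forecast of 2.05 Å for C4-C7 at the transition state is 0.10 Å shorter than the calculated value and counts as a hit. On the breaking bond: the forecast of 1.85 Å for C4-C9 is 0.12 Å shorter than the calculated value and counts as a hit. On the position of the saddle point: the blind forecast that the transition state would be central holds: the saddle point is central. On the barrier: the blind forecast of 30.0 kcal/mol for the barrier in electronic energy at B3LYP-D3/TZVP in the gas phase (above the reactant as the data set optimised it on its own) lies 34.1 kcal/mol under the calculated value.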